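`c1ccc([N+:8](=[CH2:3])[O-:2])cc1.C[C:4](C)=[S:1]`

What does exchanging the tert-butyl group on N8 for a phenyl group do to the barrier and to the transition state when the molecule adds to `C[C:4](C)=[S:1]`?

Both reactions share this partner and the same five reacting atoms: C3, N8 and O2 of the one molecule, S1 and C4 of the other. For the phenyl member the reaction runs `c1ccc([N+:8](=[CH2:3])[O-:2])cc1.C[C:4](C)=[S:1]>>C[C:4]1(C)[O:2][N:8](c2ccccc2)[CH2:3][S:1]1`. In both reactions C3-S1 forms, O2-C4 forms, C3-N8 drops to a single bond, S1-C4 drops to a single bond, and a ring of five atoms closes.

The one difference is the group on N8: phenyl in `[CH2:3]=[N+:8]([O-:2])c1ccccc1`, tert-butyl in `[CH2:3]=[N+:8]([O-:2])C(C)(C)C`. N8 forms no new bond of its own, yet it is bonded to C3 and to O2, the atoms of this molecule that receive the new bonds. The change thus sits on the atom next to both of them.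

Two things are open. How does the barrier respond to the exchange? And what happens at each new bond in the transition state?

Unless the sentence names something else, read every energy as electronic energy at ωB97M-V/def2-TZVP on geometries from B3LYP-D3(BJ)/def2-SVP in the gas phase and every barrier as measured from the separated molecules. The barrier comes first. In the calculation, going from the tert-butyl member to the phenyl member lowers the barrier in electronic energy above the separated molecules at ωB97M-V/def2-TZVP//B3LYP-D3(BJ)/def2-SVP in the gas phase by 1.8 kcal/mol, from -2.4 kcal/mol to -4.2 kcal/mol.

Now the transition states, where the reacting atoms form a ring of five atoms in each member. The bond orders are of Wiberg's kind, in the IAO basis, at B3LYP-D3(BJ)/def2-SVP. Where on the path do they stand? The transition state is early in both members.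

Take C3-S1, the bond from the methylene carbon to sulfur. How far has it come? The share of its change in bond order that C3-S1 has made at the transition state of the tert-butyl member, 36%, is larger than that at the transition state of the phenyl member, 29%. In the optimised structures, C3-S1 at the transition state of the phenyl member, 2.56 Å, is longer than that bond at the transition state of the tert-butyl member, 2.48 Å.

Then O2-C4, the bond from the oxygen on N8 to the carbon that carries the two methyl groups. How far has this one come? The share of its change in bond order that O2-C4 has made at the transition state of the phenyl member, 33%, is smaller than that at the transition state of the tert-butyl member, 42%. In the same structures, O2-C4 at the transition state of the tert-butyl member, 1.99 Å, is shorter than that bond at the transition state of the phenyl member, 2.09 Å.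

How do the two new bonds stand against each other inside the phenyl member? At the transition state of the phenyl member, O2-C4 and C3-S1 are about equally far along.

Each path ends in a ring holding O2, N8, C3, S1 and C4: `CC1(C)ON(c2ccccc2)CS1` for the phenyl member, `CC1(C)ON(C(C)(C)C)CS1` for the tert-butyl member. What energy separates each ring from its starting molecules? By the calculation, the reaction energy in electronic energy between the separate, relaxed molecules of the two sides at ωB97M-V/def2-TZVP//B3LYP-D3(BJ)/def2-SVP in the gas phase for the tert-butyl member, -31.4 kcal/mol, is higher than that for the phenyl member, -35.0 kcal/mol.

Does the O2-C4 distance at the transition state go along with the barrier here?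

In this pair the lower barrier in electronic energy above the separated molecules at ωB97M-V/def2-TZVP//B3LYP-D3(BJ)/def2-SVP in the gas phase goes with the longer O2-C4 distance at the transition state.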